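`N#CC[N:8]=[N+:7]=[N-:1].C/[CH:4]=[CH:2]\C#N>>C[C@@H:4]1[N:8](CC#N)[N:7]=[N:1][C@@H:2]1C#N`

`N#CC[N:8]=[N+:7]=[N-:1].CO/[CH:2]=[CH:4]\C>>CO[C@H:2]1[N:1]=[N:7][N:8](CC#N)[C@H:4]1C`

The two reactions drawn here belong to one class: read from left to right, each is a 1,3-dipolar cycloaddition of an azide to an alkene.

Both reactions start from the same azide: a chain of three nitrogens, with a cyanomethyl group on N8, N7 in the middle and N1 at the free end. Both alkene partners carry a methyl group and a hydrogen on C4. The difference is on C2, the other alkene carbon. In the cyano member, C2 carries a cyano group; in the methoxy member, C2 carries a methoxy group, attached through its oxygen. Everything else in the drawings is identical.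

The bond work as drawn is common to both members. N8-C4 forms and N1-C2 forms, and these are the two new bonds that join the azide to the alkene. C4-C2 drops to a single bond, and N8-N7 drops to a single bond. The changed group therefore sits directly on a reacting atom: C2 is the carbon that takes the new bond to N1.

Each product is a five-membered ring of N8, N7, N1, C2 and C4, with a double bond between N7 and N1. The cyanomethyl group stays on N8, the methyl group on C4, and the cyano or methoxy group on C2.

For either member a barrier is the height above the separated molecules; all barriers here are electronic energies in the gas phase; a gap is called only where it is larger than 1.0 kcal/mol; the geometries come from B3LYP-D3(BJ)/def2-SVP for both levels.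

The cyano member's barrier stands at 13.5 kcal/mol and the methoxy member's at 12.5 kcal/mol at B3LYP-D3(BJ)/def2-SVP: the two lie 1.0 kcal/mol apart, too close to call.

At B3LYP-D3(BJ)/def2-TZVP the barrier is 17.6 kcal/mol for the cyano member and 16.5 kcal/mol for the methoxy member: the two lie 1.1 kcal/mol apart, and the methoxy member has the lower barrier.

The change from B3LYP-D3(BJ)/def2-SVP to B3LYP-D3(BJ)/def2-TZVP moves the cyano member's barrier by +4.1 kcal/mol and the methoxy member's by +4.0 kcal/mol; taken as the methoxy member's barrier less the cyano member's, the gap is -1.0 kcal/mol at B3LYP-D3(BJ)/def2-SVP and -1.1 kcal/mol at B3LYP-D3(BJ)/def2-TZVP, a move of 0.1 kcal/mol.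

Over 490 counted pairs, made of 505 reactions of this class, the sizes of the moves have these medians: 4.1 kcal/mol for a barrier, 0.5 kcal/mol for a gap; for eight of ten gaps the move is 1.0 kcal/mol or less; where the gap is called at B3LYP-D3(BJ)/def2-SVP, in 278 pairs, the order holds at B3LYP-D3(BJ)/def2-TZVP in 234, turns in none and is too close to call in 44; this pair is among those counted.

If a further pair of this class is in question, carry the gap over from B3LYP-D3(BJ)/def2-SVP to B3LYP-D3(BJ)/def2-TZVP unchanged and allow 1.0 kcal/mol, which covers eight cases of ten; against a gap's 0.5 kcal/mol, a barrier's own median move is 4.1 kcal/mol: twice as much or more; these numbers leave aside how near either level comes to the truth.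

With 0.1 kcal/mol, the move of this pair's gap lies within the allowance of 1.0 kcal/mol; and an order that cannot be called at B3LYP-D3(BJ)/def2-SVP is called at B3LYP-D3(BJ)/def2-TZVP: the lower barrier is the methoxy member's.

How often such an estimate holds was counted on some computed cases of the class; for further cases it may hold less often.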